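The question is how high the barrier is for `CO[c:7]1o[cH:9][cH:2][cH:4]1.C/[N:8]=[CH:1]/c1ccoc1>>CO[C@@:7]12O[C@@H:9]([CH:2]=[CH:4]1)[N:8](C)[C@H:1]2c1ccoc1`, how long the two forming bonds are at the transition state, and what kind of transition state this is.

On seeing the structures, the forecaster thought that the five-membered ring bearing the methoxy group would act as the four-atom component and that the carbon-nitrogen double bond would act as the two-atom partner. As drawn, from left to right, this step is a hetero-Diels-Alder reaction of a diene with a heterodienophile. In this step, partner A is `CO[c:7]1[cH:4][cH:2][cH:9]o1`, which bears C2, C4, C7 and C9, and partner B is `C/[N:8]=[CH:1]/c1ccoc1`, which bears C1 and N8. The methoxy group stands on C7, and the ring oxygen links C7 and C9. Two bonds form, C7-C1 and C9-N8. C7-C4 and C2-C9 drop to single bonds, C4-C2 rises to a double bond, and C1-N8 drops to a single bond. The product holds a six-membered ring of C7, C4, C2, C9, N8 and C1, bridged by the former ring oxygen between C7 and C9. The transition state in question is the endo one.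

The forecaster reasoned that the methoxy group would act as a strong donor and would raise the electron density at C4 and, through the conjugated system, at C9. It reasoned that C9 would seek out an electrophilic centre and that C1 would be the electrophilic end of partner B. The pairing of C9 with N8 and of C7 with C1 should therefore run against that polarization. The forecaster expected this mismatch to push the barrier up, and it expected the disruption of the five-membered ring and the weak reactivity of the unactivated carbon-nitrogen double bond to add to the cost. It reasoned, mistakenly, that the donor effect at C7 itself would still give that carbon some nucleophilic character, when in fact that donation enriches C4 and C9 rather than C7. It expected the C7-C1 distance to be the shorter of the two, and it expected the C9-N8 distance to be considerably longer. The forecaster judged that the transition state would be central because bond formation would be partial and the ring would still keep some of its planarity.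

Now to what the calculation gives. For the energies, unless something else is named, an energy here is an electronic energy at ωB97X-D/def2-SVP on geometries from B3LYP-D3(BJ)/def2-SVP in the gas phase and a barrier is counted from the separated molecules. The climb to the saddle point comes out as a 29.1 kcal/mol barrier in electronic energy above the separated molecules at ωB97X-D/def2-SVP//B3LYP-D3(BJ)/def2-SVP in the gas phase. The blind forecast of 28.0 kcal/mol for the barrier in electronic energy above the separated molecules at ωB97X-D/def2-SVP//B3LYP-D3(BJ)/def2-SVP in the gas phase was 1.1 kcal/mol too low, which counts as a hit. The step as a whole comes to a reaction energy of -6.9 kcal/mol in electronic energy between the separate, relaxed molecules of the two sides at ωB97X-D/def2-SVP//B3LYP-D3(BJ)/def2-SVP in the gas phase.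

The next matter is the geometry of the saddle point. The optimised structure has a single imaginary frequency of 551i cm-1, and the path has a single stage. The new carbon-carbon bond stands at a C7-C1 distance of 2.24 Å at the transition state. The forecast of 2.15 Å for C7-C1 was 0.09 Å too short, which counts as a hit. The new carbon-nitrogen bond stands at a C9-N8 distance of 1.87 Å. The forecast of 2.55 Å for C9-N8 was 0.68 Å too long. The finished bonds appear with a C7-C1 distance of 1.59 Å at the product end of the path and a C9-N8 distance of 1.48 Å. Of the stretching of the two forming bonds in the imaginary mode, C7-C1 makes up 33%, and of the stretching of the two forming bonds in the imaginary mode, C9-N8 makes up 67%.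

Then come the frontier orbitals of the two partners. Partner A has the HOMO of partner A at -5.5 eV at B3LYP-D3(BJ)/def2-SVP, and partner B has the LUMO of partner B at -1.0 eV at B3LYP-D3(BJ)/def2-SVP. The gap from the HOMO of partner B to the LUMO of partner A at B3LYP-D3(BJ)/def2-SVP, 7.0 eV, is larger than the gap from the HOMO of partner A to the LUMO of partner B at B3LYP-D3(BJ)/def2-SVP, 4.5 eV. Here bond orders are Wiberg bond orders in the IAO basis and charges are IAO charges, at B3LYP-D3(BJ)/def2-SVP. Partner A has given up 0.18 e of charge at the transition state, and partner B has taken up 0.18 e of charge at the transition state.

The remaining question is how far the bonds have changed at the saddle point. The two forming bonds carry a bond order of 0.36 for C7-C1 at the transition state and a bond order of 0.54 for C9-N8. The ring of partner A has a bond order of 1.60 for C4-C2, a bond order of 1.21 for C7-C4 and a bond order of 1.22 for C2-C9. In partner B the calculation has a bond order of 1.34 for C1-N8. C7-C1 has covered 40% of the way to its product bond order, and C9-N8 has covered 57% of the way to its product bond order. On average the two forming bonds stand at 48% of their change in bond order, with a synchronicity of 0.83 at the transition state. The blind forecast that the transition state would be central holds: this is a central transition state.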